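What could the forecaster see? Two drawn molecules, the list of bonds that change, and the questions asked. It saw no number of the calculation. I start from the same place.

Partner A is `[CH2:2]=[CH:6]/[CH:8]=[CH:1]/OC`, which bears C1, C2, C6 and C8, and partner B is `C/[CH:4]=[CH:7]/C#N`, which bears C4 and C7. I read the drawing. C1 carries the methoxy group. C2 is the methylene end at the other side of the four-carbon chain. C7 carries the cyano group, C4 the methyl group. C2-C4 forms and C1-C7 forms, so a six-membered ring closes. C6-C8 rises to a double bond. C2-C6, C8-C1 and C4-C7 each drop to a single bond. In the product the methoxy carbon and the cyano carbon are neighbours in the ring.

Now the forecaster's line of thought. The forecaster reasoned that the methoxy group pushes electron density along the chain toward C2. It reasoned that the cyano group pulls density away from C4. The forecaster expected C2-C4 to be the more advanced contact, and it expected C1-C7 to stay long. The methyl group on C4 should stretch the more advanced contact slightly, in the forecaster's view. For the barrier, the forecaster thought that the methyl group weakens partner B as a reaction partner. It reasoned that bringing two molecules together in the gas phase costs a lot of entropy. A moderately activated pair was what the forecaster pictured. The forecaster judged that bond formation would on average stand near the middle of its course, so it expected a central transition state.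

I go to the geometry. The reacting atoms form a ring of six at the exo saddle point. The optimised structure has C2-C4 at 2.03 Å at the transition state. The forecast of 2.10 Å for C2-C4 was 0.07 Å too long, which counts as a hit. The other new contact comes next, with C1-C7 at 2.58 Å. On this second distance, the forecast of 2.60 Å for C1-C7 was 0.02 Å too long, which counts as a hit.

How far have the two bonds come? I need a convention for that: charges are IAO charges and bond orders are Wiberg bond orders in the IAO basis, at B3LYP-D3(BJ)/def2-SVP. By that count, C2-C4 has covered 49% of the way to its product bond order at the transition state, and C1-C7 has covered 22% of the way to its product bond order. On average the two forming bonds stand at 36% of their change in bond order. As to where the saddle point lies on the way, the blind forecast that the transition state would be central does not hold: this is an early transition state.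

Which way does charge move between the two? In the calculation, partner A has given up 0.19 e of charge at the transition state.

What remains is the height. One convention before any energy: the level is ωB97M-V/def2-TZVP//B3LYP-D3(BJ)/def2-SVP in the gas phase and the energies are given in free energy (low modes after Grimme, 1 atm), unless something else is named; a barrier is counted from the separated molecules. The product side comes out with a -21.6 kcal/mol reaction energy in free energy (low modes after Grimme, 1 atm) between the separate, relaxed molecules of the two sides at ωB97M-V/def2-TZVP//B3LYP-D3(BJ)/def2-SVP in the gas phase. The climb to the saddle point is a 33.7 kcal/mol barrier in free energy (low modes after Grimme, 1 atm) above the separated molecules at ωB97M-V/def2-TZVP//B3LYP-D3(BJ)/def2-SVP in the gas phase. The blind forecast of 32.0 kcal/mol for the barrier in free energy (low modes after Grimme, 1 atm) above the separated molecules at ωB97M-V/def2-TZVP//B3LYP-D3(BJ)/def2-SVP in the gas phase was 1.7 kcal/mol too low, which counts as a hit.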